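Let us stand at the reactant end of the path and look at what is on the board, with the whole step written out: `C=[CH:1]/[N+:5]([NH-:9])=[CH:4]/C>>C=[CH:1][NH:9]/[N:5]=[CH:4]\C`. We read the left side atom by atom. N5 is the centre of the reactant, with three neighbours: C1, N9 and C4. It bears the positive formal charge, and N9, bonded to it, bears the negative one and a single hydrogen. C4 is joined to N5 by a double bond and carries a methyl group and one hydrogen. C1 is the inner carbon of a vinyl group, whose other carbon is a methylene end.

Now the right side. The vinyl group stands on N9, which keeps its hydrogen. N5 has two neighbours left, N9 and C4, and the drawing carries no formal charges. The vinyl group has therefore moved from one nitrogen to the nitrogen next door, and C1 is the atom that changes partner. In terms of bonds, N9-C1 forms and C1-N5 breaks. The carbon-carbon double bond of the vinyl group stands in both drawings, and the methyl group stays on C4.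

What we want from the calculation is a height and a place on the path, and for that we need our terms. Energies are given in electronic energy at B3LYP-D3(BJ)/def2-SVP in the gas phase, unless something else is named, and a barrier is counted from the minimum at the reactant end of the path. For the bonds, the bond orders are of Wiberg's kind, in the IAO basis and the charges are IAO charges.

We look at C1 and the two nitrogens of this step, N9 and N5, and the calculation has this: at 2% of the stretch of the path in which the bonds change the electronic energy at B3LYP-D3(BJ)/def2-SVP in the gas phase is 29.2 kcal/mol above the minimum at the reactant end of the path, with N9-C1 at 2.04 Å (bond order 0.13), C1-N5 at 1.46 Å (0.95).

Now the top of the climb. Where does the transition state lie? The transition state comes at 29% of the stretch of the path in which the bonds change, and judged by how far the bond changes have come, the transition state is early. How high does it stand? The calculation gives a barrier of 49.1 kcal/mol in electronic energy above the minimum at the reactant end of the path at B3LYP-D3(BJ)/def2-SVP in the gas phase. Right beside it stands a barrier of 49.5 kcal/mol in electronic energy above the minimum at the reactant end of the path at ωB97M-V/def2-TZVP//B3LYP-D3(BJ)/def2-SVP in the gas phase. The path runs in one stage.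

Back to C1 and its two nitrogens, N9 and N5, at one more point of the path: at 51% of the stretch of the path in which the bonds change the electronic energy at B3LYP-D3(BJ)/def2-SVP in the gas phase is 36.0 kcal/mol above the minimum at the reactant end of the path, with N9-C1 at 1.55 Å (bond order 0.87), C1-N5 at 1.71 Å (0.37). The point at 51% of that stretch is not the path's end: its energy stands 58.9 kcal/mol above the minimum at the product end of the path. The calculation finds a reaction energy in electronic energy between the minima at the two ends of the path at B3LYP-D3(BJ)/def2-SVP in the gas phase that comes to -22.9 kcal/mol.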